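`C[C:6]1=[C:9](c2ccc([N+](=O)[O-])cc2)[CH2:1][CH:10]=[CH:4][CH2:11]1>>C[c:6]1[c:9](-c2ccc([N+](=O)[O-])cc2)[cH:1][cH:10][cH:4][cH:11]1.[H][H]`

`C[C:6]1=[C:9](Oc2ccccc2)[CH2:1][CH:10]=[CH:4][CH2:11]1>>C[c:6]1[c:9](Oc2ccccc2)[cH:1][cH:10][cH:4][cH:11]1.[H][H]`

The two reactions drawn here belong to one class: read from left to right, each is a loss of dihydrogen from a cyclohexa-1,4-diene to an arene.

Same in both: a six-membered carbon ring with two double bonds, two methylene groups separating them, and a methyl group on one of the alkene carbons. By label: C6 bears the methyl and is double-bonded to C9, while C10 and C4 make up the second double bond. C1 links C9 to C10, and C11 links C4 to C6, which makes C1 and C11 opposite ring positions. C1 carries H1 and C11 carries H11, and each of these carbons keeps a second hydrogen in the product.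

The drawn change is the same for both members: H1-C1 breaks, C11-H11 breaks, and H1-H11 forms. One bond forms, two break.

The one difference is the group on C9. The 4-nitrophenyl member has a 4-nitrophenyl ring joined to C9 through a ring carbon; the phenoxy member has a phenyl ring joined to C9 through an oxygen. None of the three bonds above touches C9, but C9 is bonded directly to C1, one of the carbons that gives up a hydrogen. C6 stands between C9 and C11.

Products: the 4-nitrophenyl member gives a biaryl, a methyl-bearing benzene ring joined directly to the 4-nitrophenyl ring. The phenoxy member gives a diaryl ether, a methyl-bearing benzene ring joined through oxygen to a phenyl ring. In both, the methyl and the group sit on neighbouring ring carbons, C6 and C9, and dihydrogen is the second product.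

Every barrier below is an electronic energy in the gas phase; one set of geometries, from B3LYP-D3(BJ)/def2-SVP, serves both levels; for either member a barrier is the height above the reactant at its lowest located minimum; at 1.0 kcal/mol or less a gap counts as too close to call.

At B3LYP/def2-SVP the barrier is 47.9 kcal/mol for the 4-nitrophenyl member and 50.3 kcal/mol for the phenoxy member, a gap of 2.4 kcal/mol with the 4-nitrophenyl member as the lower.

At B3LYP-D3(BJ)/def2-SVP, the 4-nitrophenyl member has a barrier of 45.6 kcal/mol and the phenoxy member one of 48.3 kcal/mol: the 4-nitrophenyl member has the lower one, by 2.7 kcal/mol.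

The change from B3LYP/def2-SVP to B3LYP-D3(BJ)/def2-SVP moves the 4-nitrophenyl member's barrier by -2.3 kcal/mol and the phenoxy member's by -2.0 kcal/mol; the gap between the two, counted as the phenoxy member's barrier less the 4-nitrophenyl member's, changes from +2.4 kcal/mol to +2.7 kcal/mol, by 0.3 kcal/mol.

For the 107 pairs counted in this class, which 71 reactions make up, the sizes of the moves have these medians: 2.2 kcal/mol for a barrier, 0.1 kcal/mol for a gap; for eight of ten gaps the move is 0.2 kcal/mol or less; the order that is called at B3LYP/def2-SVP, in 46 pairs, stands at B3LYP-D3(BJ)/def2-SVP in 43, is turned round in none and is too close to call in 3; this pair is among those counted.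

For a further pair of this class, carry the gap over from B3LYP/def2-SVP to B3LYP-D3(BJ)/def2-SVP unchanged and allow 0.2 kcal/mol, which covers eight cases of ten; a single barrier is another matter: its median move, 2.2 kcal/mol, is at least twice the gap's, 0.1 kcal/mol; what is counted is how the change of level carries through a pair, not the error of either level.

This pair's gap moves by 0.3 kcal/mol, beyond the 0.2 kcal/mol that eight of ten keep; the 4-nitrophenyl member has the lower barrier at B3LYP/def2-SVP and at B3LYP-D3(BJ)/def2-SVP alike: the order holds.

How often such an estimate holds was counted on some computed cases of the class; for further cases it may hold less often.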